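`FC(F)[C:3]1=[CH:7][C@@H:5](c2ccccc2)[N:4]=[N:2][CH2:8]1`

The drawing of this step carries a phenyl group on C5 and a difluoromethyl group on C3, the ring carbon next to the methylene carbon C8. The reaction as drawn is `FC(F)[C:3]1=[CH:7][C@@H:5](c2ccccc2)[N:4]=[N:2][CH2:8]1>>FC(F)[C:3](/[CH:7]=[CH:5]/c1ccccc1)=[CH2:8].[N:4]#[N:2]`. As drawn, from left to right, this step is a retro-Diels-Alder loss of dinitrogen from a 3,6-dihydropyridazine to a diene. The reactant `FC(F)[C:3]1=[CH:7][C@@H:5](c2ccccc2)[N:4]=[N:2][CH2:8]1` is a six-membered ring of four carbons and two adjacent nitrogens. N2 and N4 share a double bond, and C3 and C7 share a second one. N4 is bonded to C5, a stereocentre that also bears one hydrogen. N2 is bonded to C8. C7 bears one hydrogen and links C3 to C5. The right-hand side holds two molecules: the open-chain diene `[CH2:8]=[C:3](/[CH:7]=[CH:5]/c1ccccc1)C(F)F` and dinitrogen `[N:4]#[N:2]`. The C5-N4 bond breaks, and the C8-N2 bond breaks. No new bond joins atoms that were unbonded in the reactant. N2-N4 rises to a triple bond in dinitrogen. C5-C7 rises to a double bond, drawn trans, with the phenyl group on C5 and C3 on C7 at opposite sides. C3-C8 rises to a double bond, with C8 as a methylene end. C7-C3 drops to a single bond and links the two double bonds of the diene. The carbon chain of the diene is C8, C3, C7, C5, with the phenyl group on a terminal carbon and the difluoromethyl group on an inner one. C5 is no stereocentre in the product. Reaction energies are differences between the separate, relaxed molecules of the two sides; all energies are electronic energies in the gas phase; only the level of the energy changes: the geometries are those of B3LYP-D3(BJ)/def2-SVP. For this step the calculation gives a reaction energy of -40.4 kcal/mol at B3LYP/def2-SVP and of -35.8 kcal/mol at B3LYP-D3(BJ)/def2-SVP: a shift of +4.6 kcal/mol. In this class, with 345 steps counted, the same change of level shifts the reaction energy by +3.9 kcal/mol in the median, by +3.3 kcal/mol to +5.6 kcal/mol in eight of ten; this step, one of those counted, lies inside that span. On a further step of the class, the reaction energy at B3LYP-D3(BJ)/def2-SVP is estimated as the one at B3LYP/def2-SVP plus 3.9 kcal/mol, usually to within 1.7 kcal/mol, as far as that span reaches from the median; the margin is on the shift between the two levels alone, not on how accurate either level is. Worked on this step, -40.4 kcal/mol plus 3.9 kcal/mol makes -36.5 kcal/mol; the value computed at B3LYP-D3(BJ)/def2-SVP is -35.8 kcal/mol, a gap of 0.7 kcal/mol, inside the margin.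

How often such an estimate holds was counted on some computed cases of the class; for further cases it may hold less often.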